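Check everything against the drawings, beginning with `O=[C:9]=[N:3]C(O)O.[CH4:12]>>O=[C:9]([NH:3]C(O)O)[CH3:12]`, the first reaction, and `[C-:8]#[O+:10].[H]/N=[C:7](/C)[N:1](C)C>>[H]/N=[C:7](/C)[C:8](=[O:10])[N:1](C)C`, the second reaction. Each arrow makes a claim about atoms and bonds, and a claim of that kind is tested by counting.

Begin with the left side of the first reaction. One partner is methane, a carbon C12 with nothing on it but hydrogens, among them H12. The other partner is an isocyanate: C9 stands between a terminal oxygen and N3, double-bonded to each. N3 carries another carbon, and that carbon bears two hydroxyl groups and a hydrogen of its own. Go through that side chain atom by atom: it stands unchanged on the right of the arrow. The hydrogens of this drawing sit on C12, on the hydroxyl oxygens and on the carbon between those oxygens.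

Now the changes. C12-H12 breaks. C12-C9 forms. N3-H12 forms. N3-C9 drops to a single bond. Two bonds form, one breaks, one changes order, and the atoms balance across the arrow. At the end stands an amide that was absent at the start: C9 carries its oxygen, the methyl group of C12 and N3, while N3 carries the former H12 and the carbon with the hydroxyl groups. C9, N3, H12 and C12 are the reacting atoms, and at the transition state they form a ring of four atoms. What does the calculation give for carrying methane across the carbon-nitrogen double bond of the isocyanate?

All barriers here stand at ωB97M-V/def2-TZVP on geometries from B3LYP-D3(BJ)/def2-SVP in the gas phase; each barrier is counted from the separated molecules. Temperature 298.15 K; zero-point and thermal terms from a frequency calculation at B3LYP-D3(BJ)/def2-SVP. For the first reaction, in kcal/mol: 69.9 in electronic energy, 68.3 with zero-point energy, 67.2 as an enthalpy, 77.9 as a free energy (harmonic, 1 atm), 75.9 as a free energy (low modes after Grimme, 1 M).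

Turn to the left side of the second drawing and audit it the same way. One partner is carbon monoxide, C8 triple-bonded to O10, drawn with a negative charge on C8 and a positive charge on O10. The other partner is an amidine: C7 carries a methyl group, an imino group and N1, and N1 carries two methyl groups. The hydrogens of this drawing sit on those methyl groups and on the imino nitrogen, and each of them stays where it is across the arrow.

Here the bonds run differently. N1-C7 breaks. C8-C7 forms. N1-C8 forms. C8-O10 drops from a triple bond to a double bond. The formal charges of the left side are gone on the right. At the end stands a chain that was absent at the start: C7, still an imine carbon, is bonded to C8, and C8 is a carbonyl carbon carrying N1, the nitrogen of a dimethylamide group. Three of the four named atoms form a ring at the transition state, and a bond that changes lies outside it. The question put to the isocyanate goes now to the amidine and its carbon monoxide.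

The second reaction's barrier in kcal/mol: electronic energy 68.7; with zero-point energy 68.5; enthalpy 67.8; free energy (harmonic, 1 atm) 78.5; free energy (low modes after Grimme, 1 M) 76.9. From 1 atm to 1 M both free-energy barriers fall by 1.9 kcal/mol at 298.15 K (RT ln 24.46): in each reaction two molecules become one saddle point. Apart from the standard state, the last step moves the first reaction's barrier by about 0.0 and the second's by about +0.2 kcal/mol: the low modes' treatment after Grimme.

Now set the drawings next to each other and audit what they share. Both products are amides. In each drawing a carbon bound to oxygen picks up a new carbon neighbour and ends bonded to nitrogen. In each drawing a bond on the left is cut and its two atoms end apart: carbon and hydrogen in the first reaction, carbon and nitrogen in the second reaction. The carbon bound to oxygen has its nitrogen from the start in the first reaction and acquires one in the second reaction. Much else differs as well: hydroxyl groups stand in the first drawing alone, and an imino group, methyl groups on nitrogen and formal charges in the second alone. Laid side by side, one or more of the bonds that form or break in the first reaction end at a hydrogen atom, in the second reaction none does; both start from two molecules and end as one; the two are paired because their electronic barriers lie within 5.0 kcal/mol, their heavy atoms within three, they share no molecule and are not of one class.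

In electronic energy the first reaction's barrier is the higher by 1.2 kcal/mol; in free energy (low modes after Grimme, 1 M) the two lie within 1.0 kcal/mol of each other: the gap has closed to within that mark. Zero-point energy changes the first reaction's barrier less the second's by -1.4, the step to enthalpy by -0.4, the step to free energy by 0.0 and the last step by -0.4 kcal/mol: -2.2 kcal/mol in all, from +1.2 kcal/mol in electronic energy to -1.0 kcal/mol in free energy (low modes after Grimme, 1 M); a plus raises the first reaction's barrier against the second's. The largest of the four parts is that of zero-point energy; that step leads in 57 of every 100 pairs of this kind (a hydrogen at the changing bonds in one reaction alone; both from two molecules to one) chosen as this one is, computed alike, in which one step leads at all. Adding zero-point energy moves the first reaction's barrier by -1.6 and the second reaction's by -0.2 kcal/mol: the first reaction's step is the lower.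

C12-H12 sits in methane, on the reactant side of its drawing, and H12 ends on N3 on the product side. Before anything changes the first reaction has seven bonds to hydrogen as drawn, the second ten. Above 2,500 cm-1 the first reaction has seven modes in the two separate molecules and six at the saddle point, the second ten and ten; in both the first count equals the number of bonds to hydrogen atoms; in the first reaction one bond to hydrogen breaks, C12-H12, and one such mode is missing at the saddle point; in the second reaction none breaks and none is missing. Of the two zero-point steps the modes above 2,500 cm-1 give -4.7 in the first reaction and +0.2 kcal/mol in the second, the lower in the first reaction; all other modes together give +3.1 in the first and -0.4 kcal/mol in the second. The zero-point step is the lower where a hydrogen is among the atoms whose bonds form or break, as in 67 of 100 pairs of this kind; here every pair of the kind is counted, whichever step leads, and only the two zero-point steps are compared. Stretches of bonds to hydrogen make up the modes above 2,500 cm-1; the first reaction's saddle point has one such stretch fewer than the two separate molecules, that of the bond to hydrogen that breaks, and that stretch's zero-point energy comes off the barrier; all other modes together close again 3.5 kcal/mol of the gap of 4.9 kcal/mol that the modes above 2,500 cm-1 put between the two zero-point steps.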